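`CC(C)(C)[C@@H:1]1[CH:6]=[CH:8][CH2:4][S:2]1(=O)=O>>CC(C)(C)/[CH:1]=[CH:6]/[CH:8]=[CH2:4].O=[S:2]=O`

`CC(C)(C)O[C@@H:1]1[CH:6]=[CH:8][CH2:4][S:2]1(=O)=O>>CC(C)(C)O/[CH:1]=[CH:6]/[CH:8]=[CH2:4].O=[S:2]=O`

One class holds both reactions shown: taken from left to right as drawn, either one is a cheletropic loss of sulfur dioxide from a 3-sulfolene to a diene.

The single change between the two structures is the group on C1: a tert-butyl group in the tert-butyl member, a tert-butoxy group in the tert-butoxy member. On the left-hand side of each reaction stands one molecule, a five-membered ring of C1, C6, C8, C4 and S2, with two oxygens on the sulfur and a double bond between C6 and C8. On the right-hand side stand two molecules: an open-chain diene running from C1 to C4, and sulfur dioxide, which holds S2. The same bonds change in both reactions. C1-S2 and C4-S2 are lost, and no ring remains. C1-C6 rises to a double bond, C8-C4 rises to a double bond, and C6-C8 drops to a single bond. The changed group sits directly on C1, an atom whose bonds change, on both sides. On the left-hand side C1 is a ring carbon bonded to S2; on the right-hand side it is the substituted end of the diene, with C4 as the methylene end. In the tert-butyl member a carbon of the group is attached to C1; in the tert-butoxy member its oxygen is attached there.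

Structures are not part of the comparison: reactants and products are the gas-phase ones in both media; both reaction energies are defined alike: the difference between the separate, relaxed molecules of the two sides, with the left-hand side subtracted; lower means more negative or less positive, and a lower member is named only where the two differ by more than 1.0 kcal/mol; the four reaction energies are electronic energies, computed at B3LYP-D3(BJ)/def2-SVP.

In the gas phase the tert-butyl member shows a reaction energy of 8.7 kcal/mol, the tert-butoxy member one of 4.3 kcal/mol: the tert-butoxy member is lower in reaction energy by 4.4 kcal/mol.

Taken in a conductor-like polarizable continuum model of acetonitrile, the reaction energy is 11.6 kcal/mol in the tert-butyl member's case and 6.4 kcal/mol in the tert-butoxy member's; the tert-butoxy member's reaction energy is the lower of the two, by 5.2 kcal/mol.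

The tert-butoxy member's reaction energy less the tert-butyl member's equals the energy of an exchange on paper, in which the tert-butoxy member's reaction runs forwards and the tert-butyl member's backwards.

Putting the conductor-like model of acetonitrile in place of the gas phase shifts the tert-butyl member's reaction energy by +2.9 kcal/mol and the tert-butoxy member's by +2.1 kcal/mol; the difference between the two changes by 0.8 kcal/mol, from -4.4 kcal/mol to -5.2 kcal/mol.

From 285 reactions of this class 365 pairs were formed and counted: 0.5 kcal/mol is the median size of a difference's change, 3.2 kcal/mol that of a reaction energy's shift; in eight pairs out of ten the change is 0.9 kcal/mol or less; a lower member can be named in the gas phase in 269 pairs: in the conductor-like model of acetonitrile the same member is lower in 258, the other in none, and the call is too close in 11; that count includes this pair.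

If a further pair from the class is to be judged, take the difference in the conductor-like model of acetonitrile to be its value in the gas phase: within 0.9 kcal/mol of that value eight times out of ten; in 258 of the 269 ranked pairs the lower member stays the same; for a single reaction energy the median shift is 3.2 kcal/mol, two times the difference's 0.5 kcal/mol or more; agreement between the two settings is counted; the accuracy of the continuum model is a separate matter.

In this pair the difference changes by 0.8 kcal/mol, within the rule's 0.9 kcal/mol; the tert-butoxy member stays the lower member, in the gas phase and in the conductor-like model of acetonitrile.

How often such an estimate holds was counted on some computed cases of the class; for further cases it may hold less often.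

With the geometries unchanged, a better level, ωB97M-V/def2-TZVP, gives gas-phase reaction energies of +16.0 kcal/mol for the tert-butyl member and +12.0 kcal/mol for the tert-butoxy member.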